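I read the step as drawn: `[N-:6]=[N+:1]=[O:8].COC(OC)[C:3]1=[CH:7]CCC1>>COC(OC)[C@:3]12CCC[C@H:7]1[O:8][N:1]=[N:6]2`. C3 carries a carbon with two methoxy groups on it. Apart from the ring, that group is all C3 carries. C7 carries one hydrogen. C3 and C7 are both members of a ring of five carbons, and the double bond joins them. The rest of that ring is three methylene units. Now the small molecule. It is a chain of three atoms. N1 stands in the middle and carries the positive formal charge. N6 is at one end and carries the negative formal charge. O8 is at the other end and has no formal charge.

The step drawn here, read from left to right, is a 1,3-dipolar cycloaddition of nitrous oxide to an alkene.

Now the bonds. Two bonds form: O8-C7 and N6-C3. I check this against the product. N6 ends up bonded to N1 and C3. O8 ends up bonded to N1 and C7. C3 now has four bonds to heavy atoms, and C7 keeps its hydrogen. C7-C3 drops to a single bond. O8-N1 drops to a single bond. The product has a second ring of five atoms, and that ring shares one bond with the carbon ring. The two methoxy groups stay on their carbon, next to C3.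

The structures take me this far. The rest I need from the calculation. Unless something else is named, an energy here is an electronic energy at B3LYP-D3(BJ)/def2-SVP in the gas phase and a barrier is counted from the complex of the two partners. By bond order is meant the Wiberg bond order in the IAO basis.

I fix my eye on O8-C7 and N6-C3. Once 1% of the stretch of the path in which the bonds change lies behind, the electronic energy at B3LYP-D3(BJ)/def2-SVP in the gas phase has come to 14.1 kcal/mol above the complex of the two partners; O8-C7 measures 2.47 Å (bond order 0.05), N6-C3 measures 2.45 Å (0.05).

Where does the transition state lie? The transition state lies at 43% of the stretch of the path in which the bonds change.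

How high is it? The calculation gives a barrier of 25.5 kcal/mol above the complex of the two partners, in electronic energy at B3LYP-D3(BJ)/def2-SVP in the gas phase. Next to that figure I set a barrier of 29.5 kcal/mol above the complex of the two partners, in electronic energy at ωB97M-V/def2-TZVP//B3LYP-D3(BJ)/def2-SVP in the gas phase.

Is the transition state early or late? Early or late is judged here by the bond orders: on average the two forming bonds have come 38% of their way at the transition state (early under 40%, late over 60%), which makes it early; the place on the way, in per cent of the stretch, is a second measure.

I commit to that and move on. Along the path the bonds change in one stage.

I look again at O8-C7 and N6-C3. Once 50% of the stretch of the path in which the bonds change lies behind, the electronic energy at B3LYP-D3(BJ)/def2-SVP in the gas phase has come to 24.8 kcal/mol above the complex of the two partners; O8-C7 measures 2.05 Å (bond order 0.39), N6-C3 measures 1.97 Å (0.49).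

At 50% of that stretch the path is not yet at its end: the energy there lies 31.2 kcal/mol above the minimum at the product end of the path. For the step as a whole, the calculation has a reaction energy that comes to -6.4 kcal/mol between the minima at the two ends of the path, in electronic energy at B3LYP-D3(BJ)/def2-SVP in the gas phase.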